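As drawn, `C[CH2:3][OH:1].FC(F)(F)[C:9](C1OCCO1)=[O:5]>>C[CH:3]=[O:1].FC(F)(F)[C@H:9](C1OCCO1)[OH:5]` puts a trifluoromethyl group and a dioxolane ring on the carbonyl carbon C9, whose oxygen is O5. In the other partner, C3 bears a methyl group, H3 and the oxygen O1, and O1 bears H1. H3-C9 and H1-O5 form, H3-C3 and O1-H1 break, C3-O1 rises to a double bond and C9-O5 drops to a single bond. The step drawn here, read from left to right, is an uncatalysed transfer of two hydrogens from an alcohol to a carbonyl group.

From these structures the forecaster reasoned that two hydrogens moving at once between neutral molecules would be costly. It reasoned that the trifluoromethyl group and the acetal ring would make C9 an eager hydride acceptor and lower that cost. The forecaster thought that ethanol would be a modest hydride donor, and it expected that to keep the cost up. The forecaster reasoned that a ketone carbonyl would ordinarily be the more stabilised partner. It argued that the two groups on C9 would destabilise this one, and it expected the step to run downhill overall.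

Energies are given in electronic energy at ωB97M-V/def2-TZVP//B3LYP-D3(BJ)/def2-SVP in the gas phase and a barrier is counted from the separated molecules, unless something else is named. The calculation finds a 20.1 kcal/mol barrier in electronic energy above the separated molecules at ωB97M-V/def2-TZVP//B3LYP-D3(BJ)/def2-SVP in the gas phase. For the climb itself, the blind forecast of 33.0 kcal/mol for the barrier in electronic energy above the separated molecules at ωB97M-V/def2-TZVP//B3LYP-D3(BJ)/def2-SVP in the gas phase was 12.9 kcal/mol too high.

The complex of the two partners is a second starting point. From it the path reaches a 26.3 kcal/mol barrier in electronic energy above the complex of the two partners at ωB97M-V/def2-TZVP//B3LYP-D3(BJ)/def2-SVP in the gas phase. The two zeros can also be set apart at the level of the geometry. Counted from the complex of the two partners the barrier in electronic energy at B3LYP-D3(BJ)/def2-SVP in the gas phase is 11.7 kcal/mol higher than counted from the separated molecules. One caution: in a basis of this size each partner borrows the other's basis functions once the two are close, which lowers the complex and the transition state by a few kcal/mol against the separated molecules (basis-set superposition).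

The next question concerns the level of theory, with the geometries left as they are. On the geometries optimised at B3LYP-D3(BJ)/def2-SVP, the saddle point's and those of the minima on both sides, the barrier in electronic energy above the separated molecules in the gas phase comes to 10.0 kcal/mol at B3LYP-D3(BJ)/def2-SVP, 13.8 kcal/mol at B3LYP-D3(BJ)/6-31G(d), 18.9 kcal/mol at M06-2X/def2-TZVP, 19.2 kcal/mol at ωB97X-D/6-311+G(d,p) and 20.1 kcal/mol at ωB97M-V/def2-TZVP. Going from B3LYP-D3(BJ)/def2-SVP to B3LYP-D3(BJ)/6-31G(d)//B3LYP-D3(BJ)/def2-SVP, in electronic energy in the gas phase, raises the barrier, counted from the separated molecules, by 3.8 kcal/mol. Likewise, going from B3LYP-D3(BJ)/def2-SVP to M06-2X/def2-TZVP//B3LYP-D3(BJ)/def2-SVP, in electronic energy in the gas phase, raises the barrier, counted from the separated molecules, by 8.9 kcal/mol. In the same comparison, going from B3LYP-D3(BJ)/def2-SVP to ωB97X-D/6-311+G(d,p)//B3LYP-D3(BJ)/def2-SVP, in electronic energy in the gas phase, raises the barrier, counted from the separated molecules, by 9.2 kcal/mol.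

Continuum media come in last, at the level of the geometry. Going from the gas phase to a conductor-like polarizable continuum model of acetonitrile at B3LYP-D3(BJ)/def2-SVP, in electronic energy, raises the barrier, counted from the separated molecules, by 2.3 kcal/mol, and going from the gas phase to the SMD (solvation model based on density) continuum model of acetonitrile at B3LYP-D3(BJ)/def2-SVP, in electronic energy, raises the barrier, counted from the separated molecules, by 1.5 kcal/mol. Going from the gas phase to a conductor-like polarizable continuum model of toluene at B3LYP-D3(BJ)/def2-SVP, in electronic energy, raises the barrier, counted from the separated molecules, by 1.4 kcal/mol, and going from the gas phase to the SMD (solvation model based on density) continuum model of toluene at B3LYP-D3(BJ)/def2-SVP, in electronic energy, raises the barrier, counted from the separated molecules, by 1.1 kcal/mol.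

What remains is where the step leads. The path closes with a reaction energy of -13.3 kcal/mol in electronic energy between the minima at the two ends of the path at ωB97M-V/def2-TZVP//B3LYP-D3(BJ)/def2-SVP in the gas phase. The two sides show a reaction energy of -12.3 kcal/mol in electronic energy between the separate, relaxed molecules of the two sides at ωB97M-V/def2-TZVP//B3LYP-D3(BJ)/def2-SVP in the gas phase. The path also carries a reaction energy of -12.1 kcal/mol in electronic energy between the minima at the two ends of the path at B3LYP-D3(BJ)/def2-SVP in the gas phase. On the energy of the whole step: the blind forecast of -8.0 kcal/mol for the reaction energy in electronic energy between the separate, relaxed molecules of the two sides at ωB97M-V/def2-TZVP//B3LYP-D3(BJ)/def2-SVP in the gas phase was 4.3 kcal/mol too high.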